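For the step `CC(C)[C:8]1=[C:2](C(F)(F)F)[CH2:3][N:6]=[N:1][CH2:4]1>>CC(C)[C:8]([C:2](C(F)(F)F)=[CH2:3])=[CH2:4].[N:6]#[N:1]`, how high is the barrier, how long are the two breaking bonds at the transition state, and where on the path does the saddle point stand?

The forecaster could see the structures, the bonds that change, the level and the medium; it could see no number of the calculation. The step drawn here, read from left to right, is a retro-Diels-Alder loss of dinitrogen from a 3,6-dihydropyridazine to a diene.

The reactant `CC(C)[C:8]1=[C:2](C(F)(F)F)[CH2:3][N:6]=[N:1][CH2:4]1` is a ring of six atoms. Going round it, one meets C8, C2, C3, N6, N1 and C4. C8 bears the isopropyl group and C2 bears the trifluoromethyl group, while C3 and C4 are methylene carbons. The ring has two double bonds as drawn, C8-C2 and N1-N6. Two bonds break, C3-N6 and C4-N1. N1-N6 rises to a triple bond and leaves as dinitrogen, `N#N`. C3-C2 and C8-C4 rise to double bonds, and C2-C8 drops to a single bond, which gives the diene `C=C(C(=C)C(F)(F)F)C(C)C`.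

The forecaster reasoned that the step should be strongly exergonic because of the stability of dinitrogen and the entropy gained on fragmentation. The forecaster concluded that the transition state should therefore come early. It expected the breaking bonds to stretch only as far as such an early position would allow. The forecaster argued that the barrier should lie below those of hydrocarbon cycloreversions because dinitrogen leaves so readily. It reasoned that the near symmetry of the ring should make the two breaking bonds stretch to similar extents.

The answer begins with the lengths of the two bonds that break. The ring starts out with C3-N6 at 1.50 Å at the reactant end of the path and C4-N1 at 1.50 Å. The optimised saddle point has C3-N6 at 1.81 Å at the transition state. The forecast of 2.12 Å for C3-N6 was 0.31 Å too long. The second breaking bond comes out with C4-N1 at 1.88 Å. The forecast of 2.08 Å for C4-N1 was 0.20 Å too long. Set side by side, C4-N1 at the transition state, 1.88 Å, is longer than C3-N6, 1.81 Å.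

Lengths alone leave the electronic reorganisation open, so the next measure is the bond order. By bond order is meant the Wiberg bond order in the IAO basis, by charge the IAO charge, at B3LYP-D3(BJ)/def2-SVP. The two bonds being broken stand with C3-N6 with a bond order of 0.59 at the transition state and C4-N1 with a bond order of 0.55. The carbon framework of the future diene has C3-C2 with a bond order of 1.27 and C8-C4 with a bond order of 1.30. The central bond of that framework stands with C2-C8 with a bond order of 1.47, and the nitrogen pair with N1-N6 with a bond order of 2.38.

Charges on the atoms that part company come next. The calculation has -0.19 e on C3 at the reactant end of the path beside -0.21 e on C3 at the transition state. The nitrogen bonded to that carbon has -0.09 e on N6 at the reactant end of the path beside -0.05 e on N6 at the transition state. On the opposite side of the ring there is -0.19 e on C4 at the reactant end of the path beside -0.22 e on C4 at the transition state, and its nitrogen partner has -0.09 e on N1 at the reactant end of the path beside -0.06 e on N1 at the transition state.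

How far have the breaking bonds come? C3-N6 has covered 39% of the way to its product bond order, and C4-N1 has covered 42% of the way to its product bond order. On average the two breaking bonds stand at 40% of their change in bond order. C4-N1 and C3-N6 are about equally far along at the transition state. The blind forecast that the transition state would be early does not hold: the saddle point is central. Along the route from reactant to products, the path has a single stage.

That leaves the energy. Unless something else is named, an energy here is a free energy (low modes after Grimme, 1 atm) at ωB97M-V/def2-TZVP on geometries from B3LYP-D3(BJ)/def2-SVP in the gas phase, and a barrier is counted from the minimum at the reactant end of the path. The step as a whole carries a reaction energy in free energy (low modes after Grimme, 1 atm) between the minima at the two ends of the path at ωB97M-V/def2-TZVP//B3LYP-D3(BJ)/def2-SVP in the gas phase that comes to -42.0 kcal/mol. The climb to the saddle point is the remaining quantity. On the geometries optimised at B3LYP-D3(BJ)/def2-SVP, the saddle point's and those of the minima on both sides, the barrier in free energy (low modes after Grimme, 1 atm) above the minimum at the reactant end of the path in the gas phase comes to 9.0 kcal/mol at B3LYP-D3(BJ)/def2-SVP, 7.4 kcal/mol at B3LYP-D3(BJ)/def2-TZVP, 13.1 kcal/mol at ωB97X-D/6-311+G(d,p), 13.1 kcal/mol at ωB97X-D/def2-TZVP and 11.8 kcal/mol at ωB97M-V/def2-TZVP. The blind forecast of 30.0 kcal/mol for the barrier in free energy (low modes after Grimme, 1 atm) above the minimum at the reactant end of the path at ωB97M-V/def2-TZVP//B3LYP-D3(BJ)/def2-SVP in the gas phase was 18.2 kcal/mol too high.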